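Note to self: read the drawing before anything else. The azimine `C/[N:1]=[N+:2](\C)[N-:7]C(=O)C(F)(F)F` carries a methyl group on N1, another methyl group on N2 and a trifluoroacetyl group on N7. N2 is drawn with a positive charge and N7 with a negative one. The alkene `C1C[CH:8]=[CH:9]O1` is a five-membered ring; the ring oxygen is bonded to C9, and a ring methylene is bonded to C8.

The whole step as drawn: `C/[N:1]=[N+:2](\C)[N-:7]C(=O)C(F)(F)F.C1C[CH:8]=[CH:9]O1>>C[N:1]1[N:2](C)[N:7](C(=O)C(F)(F)F)[C@H:8]2CCO[C@@H:9]12`. Two bonds form, N1-C9 and N7-C8. N1-N2 drops to a single bond. C9-C8 drops to a single bond. The product holds a new five-membered ring of three nitrogens and two carbons, fused to the oxygen ring.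

As drawn, from left to right, this step is a 1,3-dipolar cycloaddition of an azimine to an alkene.

From the structures, the trifluoroacetyl group would pull charge out of the dipole. The ring oxygen should push electron density onto C8. The forecaster inferred that this pairing should lower the barrier. The forecaster reasoned that two new carbon-nitrogen single bonds would replace one carbon-carbon pi bond and the delocalised pi system of the dipole. It expected the pi bond of the alkene to be weak. It expected the dipole to give up little. It concluded that the step should be clearly exothermic.

So how high is the climb? For everything below, the level is ωB97M-V/def2-TZVP//B3LYP-D3(BJ)/def2-SVP in the gas phase and the energies are given in electronic energy, unless something else is named; a barrier is counted from the separated molecules. The calculation gives a barrier of 11.7 kcal/mol in electronic energy above the separated molecules at ωB97M-V/def2-TZVP//B3LYP-D3(BJ)/def2-SVP in the gas phase. The blind forecast of 16.0 kcal/mol for the barrier in electronic energy above the separated molecules at ωB97M-V/def2-TZVP//B3LYP-D3(BJ)/def2-SVP in the gas phase lies 4.3 kcal/mol over the calculated value.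

Now the ladder of energy kinds, starting from that bare electronic figure. Next comes a barrier of 13.3 kcal/mol in electronic energy with zero-point energy above the separated molecules at ωB97M-V/def2-TZVP//B3LYP-D3(BJ)/def2-SVP in the gas phase. Enthalpy brings a barrier of 12.5 kcal/mol in enthalpy above the separated molecules at ωB97M-V/def2-TZVP//B3LYP-D3(BJ)/def2-SVP in the gas phase.

The free energy of activation is the difference in free energy between the transition state and the starting molecules, at a given temperature and standard state.

The plain version of it stands at a barrier of 28.1 kcal/mol in free energy (harmonic, 1 atm) above the separated molecules at ωB97M-V/def2-TZVP//B3LYP-D3(BJ)/def2-SVP in the gas phase. The low-mode treatment yields a barrier of 27.9 kcal/mol in free energy (low modes after Grimme, 1 atm) above the separated molecules at ωB97M-V/def2-TZVP//B3LYP-D3(BJ)/def2-SVP in the gas phase. With the standard state changed, the harmonic treatment yields a barrier of 26.2 kcal/mol in free energy (harmonic, 1 M) above the separated molecules at ωB97M-V/def2-TZVP//B3LYP-D3(BJ)/def2-SVP in the gas phase. The ladder ends at a barrier of 26.0 kcal/mol in free energy (low modes after Grimme, 1 M) above the separated molecules at ωB97M-V/def2-TZVP//B3LYP-D3(BJ)/def2-SVP in the gas phase.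

Back to the bare electronic energy, for the same structures at other levels. With the saddle point and the minima on both sides kept as optimised at B3LYP-D3(BJ)/def2-SVP, the barrier in electronic energy above the separated molecules in the gas phase comes to 2.2 kcal/mol at B3LYP-D3(BJ)/def2-SVP, 11.9 kcal/mol at B3LYP/6-31G(d), 12.5 kcal/mol at M06-2X/def2-TZVP, 6.1 kcal/mol at ωB97X-D/def2-SVP and 11.7 kcal/mol at ωB97M-V/def2-TZVP. Taking these one at a time, in electronic energy in the gas phase, the change from B3LYP-D3(BJ)/def2-SVP to B3LYP/6-31G(d)//B3LYP-D3(BJ)/def2-SVP raises the barrier, counted from the separated molecules, by 9.7 kcal/mol. Then, in electronic energy in the gas phase, the change from B3LYP-D3(BJ)/def2-SVP to M06-2X/def2-TZVP//B3LYP-D3(BJ)/def2-SVP raises the barrier, counted from the separated molecules, by 10.3 kcal/mol. And for the remaining one, in electronic energy in the gas phase, the change from B3LYP-D3(BJ)/def2-SVP to ωB97X-D/def2-SVP//B3LYP-D3(BJ)/def2-SVP raises the barrier, counted from the separated molecules, by 3.9 kcal/mol.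

Last, where the step leads. The step has a reaction energy of -29.6 kcal/mol in electronic energy between the minima at the two ends of the path at B3LYP-D3(BJ)/def2-SVP in the gas phase. It shows a reaction energy of -33.3 kcal/mol in electronic energy between the minima at the two ends of the path at ωB97M-V/def2-TZVP//B3LYP-D3(BJ)/def2-SVP in the gas phase. It also carries a reaction energy of -47.6 kcal/mol in electronic energy between the separate, relaxed molecules of the two sides at ωB97M-V/def2-TZVP//B3LYP-D3(BJ)/def2-SVP in the gas phase. For that final figure, the blind forecast of -26.0 kcal/mol for the reaction energy in electronic energy between the separate, relaxed molecules of the two sides at ωB97M-V/def2-TZVP//B3LYP-D3(BJ)/def2-SVP in the gas phase lies 21.6 kcal/mol over the calculated value.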